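`N#CC[C@@H:9]1[CH2:5][C:1](c2ccccc2)=[N:6]1`

The bonds to keep an eye on are C5-C9, C5-C1, N6-C9 and C1-N6, and the whole change is drawn here: `N#CC[C@@H:9]1[CH2:5][C:1](c2ccccc2)=[N:6]1>>N#CC/[CH:9]=[N:6]\[C:1](c1ccccc1)=[CH2:5]`. On the left stands `N#CC[C@@H]1CC(c2ccccc2)=N1`, a four-membered ring of three carbons and one nitrogen, with one carbon-nitrogen double bond in it. On the right stands `C=C(/N=C\CC#N)c1ccccc1`, an open chain in which the four-membered ring is gone and the phenyl group is the only ring left. The step drawn here, read from left to right, is a four-electron ring opening of a 1-azetine.

Now the atoms one at a time, walking round the ring on the drawing. C1 is the ring carbon double-bonded to N6, and it bears the phenyl group. C5 is a ring methylene with two hydrogens, set between C1 and C9. C9 is the ring carbon bonded to N6 by a single bond; it bears one hydrogen and a cyanomethyl group, which is a methylene carrying a cyano group, and it is the stereocentre of the reactant as drawn. N6 bears no substituent: its two neighbours are C1 and C9.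

The bookkeeping is short. C5-C9 breaks, and it is the one bond on the list that goes. No bond forms between atoms that were unbonded in the reactant. C5-C1 rises to a double bond, which turns C5 into a methylene end. N6-C9 rises to a double bond. C1-N6 drops to a single bond. Along the product chain the atoms run C5, C1, N6, C9, with the links double, single, double. The phenyl group stays on C1 and the cyanomethyl group stays on C9. C5 keeps its two hydrogens and C9 keeps its one. The stereocentre at C9 is gone in the product, where C9 is a carbon of the new carbon-nitrogen double bond. The atom count is the same on both sides, one molecule in and one molecule out.

A bond's progress is the share made of its change in Wiberg bond order from end to end of the path; the energies, electronic, in the gas phase, at B3LYP-D3(BJ)/def2-SVP, count from the minimum at the reactant end of the path. The step has a barrier of 39.6 kcal/mol and a reaction energy of +0.5 kcal/mol. The saddle point in numbers: C5-C9 2.16 Å (bond order 0.54). The breaking bond has come 48% of its way at the saddle point; the 284 steps of its class computed alike show a median of 46%, eight of ten between 44% and 50%: this step lies inside that span. Of these steps the half with a reaction energy of -6.2 kcal/mol or under has its saddle points at a median of 45%, the other half at 47%: in this class the bonds have come less far at the saddle points of the more downhill steps; this step is of the less downhill half. The 87 classes computed alike, cut in three by their median reaction energies: in the most downhill third (-107.9 kcal/mol to -31.5 kcal/mol) the classes' saddle points lie at a median of 27%, in the middle third at 39%, in the third at the uphill end (-9.5 kcal/mol to +39.7 kcal/mol) at 51%; this step's class, at -6.2 kcal/mol, is of the last third; for related steps textbooks know this direction, the more downhill the earlier the saddle point, as the Hammond postulate. A next step of this step's class has 4 points to allow for around the class's median: eight of ten or more of its steps keep within that; less far the more downhill that next step is.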